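`C/[C:5](C(=O)C(F)(F)F)=[S+:1]\[O-:6].c1coc(C[C:4]#[CH:7])n1`

Take the two partners as drawn, and start with what sits on the reacting atoms. One partner has C5 at its centre. C5 carries a methyl group and a carbonyl group, and that carbonyl carbon bears a trifluoromethyl group. C5 is drawn double to S1, which has a formal positive charge, and S1 holds O6, which has a formal negative charge. The other partner is a terminal alkyne. Its triple bond joins C4 and C7. C4 carries a methylene link to a five-membered ring with one oxygen and one nitrogen in it, and C7 carries a hydrogen. Written out, the reaction you have in front of you is `C/[C:5](C(=O)C(F)(F)F)=[S+:1]\[O-:6].c1coc(C[C:4]#[CH:7])n1>>C[C@@:5]1(C(=O)C(F)(F)F)[S:1][O:6][CH:7]=[C:4]1Cc1ncco1`.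

As drawn, from left to right, this step is a 1,3-dipolar cycloaddition of a sulfine (a thiocarbonyl oxide) to an alkyne. This sulfine has two forms, and this step starts from the one with the larger group on carbon across from the oxygen; its barrier and reaction energy count from that form alone.

Now read the drawing from left to right. Two bonds form, C5-C4 and O6-C7. You can see which end of the alkyne goes where: the end with the methylene link meets C5, and the end with the hydrogen meets O6. C5-S1 is drawn double on the left and single on the right. C4-C7 is drawn triple on the left and double on the right. The product holds a ring of five atoms, with sulfur and oxygen side by side, and its formal charges are gone. C5 keeps its methyl group and its carbonyl group and is now a stereocentre.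

For the numbers to come, energies are given in electronic energy at B3LYP-D3(BJ)/def2-SVP in the gas phase and a barrier is counted from the complex of the two partners, unless something else is named. Also, the bond orders are of Wiberg's kind, in the IAO basis and the charges are IAO charges.

Keep your eye on C5-C4 and O6-C7 along the path. The point at 4% of the stretch of the path in which the bonds change has an electronic energy at B3LYP-D3(BJ)/def2-SVP in the gas phase of 13.3 kcal/mol above the complex of the two partners, with 2.69 Å for C5-C4 (bond order 0.05), 2.38 Å for O6-C7 (0.08).

Where does the transition state lie? The transition state is reached at 39% of the stretch of the path in which the bonds change.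

How high is the climb to it? The calculation gives a barrier of 24.8 kcal/mol above the complex of the two partners, in electronic energy at B3LYP-D3(BJ)/def2-SVP in the gas phase. Right beside it stands a barrier of 32.8 kcal/mol above the complex of the two partners, in electronic energy at ωB97M-V/def2-TZVP//B3LYP-D3(BJ)/def2-SVP in the gas phase.

And how far have the bond changes come there? Judged by how far the bond changes have come at the transition state, 33% on average (under 40% early, over 60% late), the transition state is early; the per cent of the stretch says where it lies on the way, which is another measure. The path runs in one stage.

Turn again to C5-C4 and O6-C7. The point at 74% of the stretch of the path in which the bonds change has an electronic energy at B3LYP-D3(BJ)/def2-SVP in the gas phase of 3.3 kcal/mol below the complex of the two partners, with 1.94 Å for C5-C4 (bond order 0.76), 1.58 Å for O6-C7 (0.90).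

Note that at 74% of that stretch the path is not yet at its end: the energy there lies 47.0 kcal/mol above the minimum at the product end of the path. The step as a whole has a -50.3 kcal/mol reaction energy between the minima at the two ends of the path, in electronic energy at B3LYP-D3(BJ)/def2-SVP in the gas phase. The def2-SVP basis is too small for the bonds of oxidised sulfur. With the geometries unchanged, a better level, ωB97M-V/def2-TZVP, gives this step a reaction energy of -43.3 kcal/mol.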